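`CC(=O)[C:6]1=[N:7][C:4](=O)[O:9]C1`

Acetyl group on C6, carbonyl oxygen on C4, and a methylene linking C6 to O9: that is what surrounds the reacting atoms in `CC(=O)[C:6]1=[N:7][C:4](=O)[O:9]C1>>CC(=O)[C:6]1([N:7]=[C:4]=O)C[O:9]1`.

What changes in this step is this: a carbon-oxygen bond forms, a carbon-oxygen bond breaks, a carbon-nitrogen single bond becomes a double bond and a carbon-nitrogen double bond becomes a single bond; the class of this step holds steps that start from one molecule, taken from a public data set and computed anew, that share one pattern of such changes with it. Membership goes by the changing bonds and by which of them share an atom, not by what else the molecule bears; the largest member has 9 non-hydrogen atoms.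

The reactant is one five-membered ring, and going round it gives C6, N7, C4, O9 and the methylene. C6 and N7 share the ring's one double bond, an imine, and N7 carries no hydrogen. C4 is bonded to three heteroatoms, N7, O9 and its carbonyl oxygen: this is the carbon of a cyclic carbamate. O9 is the ring oxygen. The acetyl carbonyl stands outside the ring, on the imine carbon. Neither the reactant nor the product has a formal charge.

In this one step, C6-O9 forms across the ring. C4-O9 breaks, and the five-membered ring is gone. C6-N7 drops to a single bond. C4-N7 rises to a double bond.

New in the product are an epoxide, the three-membered ring of C6, O9 and the methylene, and an isocyanate group on C6. C6 now bears four single bonds: to O9, the methylene, the acetyl group and N7. C4 has two double bonds, one to N7 and one to its oxygen.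

The two barriers are taken from the minimum at the reactant end of the path; one level serves throughout, B3LYP-D3(BJ)/def2-SVP, for geometries and harmonic frequencies too; free energies are for an ideal gas at 1 atm, 298.15 K; in this class one molecule passes through the saddle point. To reach a free energy of activation the electronic barrier is corrected for zero-point energy, for thermal enthalpy and, through minus the temperature times its change, for entropy. In electronic energy the barrier is 64.1 kcal/mol, in free energy 61.8 kcal/mol: this step's correction comes to -2.3 kcal/mol. A lone molecule gives up neither its translation nor much of its rotation on the way up, so the entropy term stays small: -0.4 kcal/mol. -1.5 kcal/mol is the median correction over 66 of the class's steps, and -2.9 kcal/mol to -0.5 kcal/mol holds four in five of them; the step told here lies inside that range. To estimate a further step of this class, take 1.5 kcal/mol off its electronic barrier and expect to be within 1.4 kcal/mol, as for at least four in five counted steps. On this step the rule predicts 62.6 kcal/mol, the calculation finds 61.8 kcal/mol, 0.8 kcal/mol away, inside the margin.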